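The forecaster saw the two drawn structures, the bonds that change and what was asked, and it saw no number from the calculation. This is the drawing: `c1(C(C)(C)C)ccc(-c2cccc3c2[n:1]cnc3CN/C(=N/[H])N)cc1.Fc1ccc(cc1)[CH2:7][Br:5]>>C(c1ccc(cc1)-c1c2c(ccc1)c(CN/C(N)=N/[H])nc[n+:1]2[CH2:7]c1ccc(F)cc1)(C)(C)C.[Br-:5]`. N1 is a ring nitrogen of the substrate, and C7 is the methylene carbon that carries Br5 in the fluorobenzyl bromide. N1-C7 forms and C7-Br5 breaks, so N1 bears a formal positive charge in the product and bromide leaves as the anion. As drawn, the step is a halide displacement at carbon by a pyridine-type nitrogen.

The forecaster reasoned that two neutral molecules would become a charge-separated pair. With only the attraction inside that pair to steady the charge, the step should be uphill. The forecaster expected a late transition state with the carbon-bromine bond strongly stretched. It thought the neighbouring benzene ring should help C7 during the exchange. The forecaster judged N1 a weak nucleophile since it thought the ring system short of electrons. It also expected the tert-butylphenyl group to hinder the approach to N1. The forecaster assumed that bringing two molecules together would add a free-energy cost on top of the electronic barrier. The forecaster reasoned that the hindrance at N1 should keep N1-C7 somewhat long despite the late transition state.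

Behind both energies and geometries stands a neural network potential, OrbMol v2. Gas-phase free energy (1 atm, 298 K, low modes treated after Grimme) is meant, measured from the isolated molecules, unless noted. The climb for these reactants comes out as a 39.2 kcal/mol barrier. The blind forecast of 34.0 kcal/mol for the barrier turned out 5.2 kcal/mol too low. The barrier rests on one starting conformer.

Now the bonds and the charge. GFN2-xTB gave both the charges and the Wiberg bond orders. The calculated geometry has an angle N1-C7-Br5 of 162° at the saddle. The two changing bonds appear as N1-C7 with a bond order of 0.42 at the saddle and C7-Br5 with a bond order of 0.35. The substrate has given up charge at the saddle point, and the fluorobenzyl bromide has taken up charge at the saddle point.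

Next come the lengths, bond by bond. The calculation places N1-C7 at 1.49 Å at the product end of the path and N1-C7 at 1.95 Å at the saddle. The guess of 2.08 Å for N1-C7 proved 0.13 Å too long. The other bond comes out with C7-Br5 measuring 1.97 Å at the path's start and C7-Br5 at 2.72 Å in the transition structure. The guess of 2.50 Å for C7-Br5 was 0.22 Å too short. The potential approximates ωB97M-V with def2-TZVPD.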